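`c1cc([C:1]([CH:9]=[C:8]=[O:3])=[O:10])ccn1.CO[C:2]#[CH:6]`

Notes to self on this ketene plus alkyne step. On the ketene, C1 carries a pyridine ring and the carbonyl oxygen O10, and it is joined through C9, which bears one hydrogen, to C8, the ketene carbon with O3 on it. On the alkyne, C2 carries the methoxy group and C6 is the terminal carbon with its one hydrogen. The reaction as drawn: `c1cc([C:1]([CH:9]=[C:8]=[O:3])=[O:10])ccn1.CO[C:2]#[CH:6]>>CO[c:2]1[o:10][c:1](-c2ccncc2)[cH:9][c:8](=[O:3])[cH:6]1`.

As drawn, from left to right, this step is a [4+2] cycloaddition of an alpha-oxoketene with an alkyne to a 4H-pyran-4-one.

Two bonds form, O10-C2 and C8-C6. The new ring in `CO[c:2]1[cH:6][c:8](=[O:3])[cH:9][c:1](-c2ccncc2)[o:10]1` has six atoms. In that drawing O10 sits between C1 and C2, C6 sits between C2 and C8, and O3 stays on C8. C1-C9 rises to a double bond, O10-C1 drops to a single bond, C9-C8 drops to a single bond and C2-C6 drops from a triple to a double bond.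

The forecaster reasoned that C8 should be a very electrophilic site and that the methoxy group on C2 should make C6 the nucleophilic end. It expected C6 to attack C8 first, with O10 swinging onto C2 only afterwards. The forecaster concluded that the path would run in two stages through a single saddle point. The forecaster judged that the barrier would be low because the two partners looked so well matched. The forecaster pictured a central transition state, since the C8-C6 bond should be well formed while the ring was still open.

Now along the path. What follows is electronic energy at B3LYP-D3(BJ)/def2-SVP in the gas phase wherever nothing else is named, with each barrier counted from the complex of the two partners. Bond orders are Wiberg bond orders in the IAO basis and charges are IAO charges. Watch O10-C2 and C8-C6 along the way. 2% into the stretch of the path in which the bonds change, the electronic energy at B3LYP-D3(BJ)/def2-SVP in the gas phase stands at 7.2 kcal/mol above the complex of the two partners; O10-C2 is 2.72 Å long (bond order 0.01), C8-C6 is 2.44 Å long (0.11).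

Where does the transition state lie? The transition state lies at 17% of the stretch of the path in which the bonds change. The blind forecast that the transition state would be central does not hold: the two forming bonds have made 14% of their change in bond order at the transition state, on average: by that measure (under 40% early, over 60% late) it is early; where it lies on the way, in per cent of the stretch, is another measure.

How high is that saddle point? The calculation has a barrier in electronic energy above the complex of the two partners at ωB97M-V/def2-TZVP//B3LYP-D3(BJ)/def2-SVP in the gas phase that comes to 13.5 kcal/mol. Beside it stands a barrier in electronic energy above the complex of the two partners at B3LYP-D3(BJ)/def2-SVP in the gas phase that comes to 8.7 kcal/mol. The blind forecast of 12.0 kcal/mol for the barrier in electronic energy above the complex of the two partners at B3LYP-D3(BJ)/def2-SVP in the gas phase lies 3.3 kcal/mol over the calculated value.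

Do the two forming bonds change together or one after the other? The blind forecast that C8-C6 would change before O10-C2 along the path holds: along the path O10-C2 lags behind C8-C6. C8-C6 reaches half of its change at 30% of the stretch of the path in which the bonds change, and O10-C2 reaches half of its change at 72% of that stretch. For the shape of the path, the blind forecast that the path would run in two stages does not hold: the path has a single stage.

The pair to read again is C8-C6 with O10-C2. 76% into the stretch of the path in which the bonds change, the electronic energy at B3LYP-D3(BJ)/def2-SVP in the gas phase stands at 17.8 kcal/mol below the complex of the two partners; O10-C2 is 1.88 Å long (bond order 0.60), C8-C6 is 1.51 Å long (0.98). At 76% of that stretch the path is not yet at its end: the energy there lies 50.6 kcal/mol above the minimum at the product end of the path. The step has a -68.4 kcal/mol reaction energy in electronic energy between the minima at the two ends of the path at B3LYP-D3(BJ)/def2-SVP in the gas phase.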